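We put the two reactions on the board: `CC[c:1]1o[cH:7][cH:5][cH:4]1.Clc1ccccc1[CH:6]=[O:3]>>CC[C@:1]12O[C@H:7]([CH:5]=[CH:4]1)[O:3][C@H:6]2c1ccccc1Cl` and `CC[c:1]1o[cH:7][cH:5][cH:4]1.C1COC([CH:6]=[O:3])O1>>CC[C@:1]12O[C@H:7]([CH:5]=[CH:4]1)[O:3][C@H:6]2C1OCCO1`. The furan carries its ethyl group on C1 in both, and the aldehyde carbon C6 carries the group we vary. That group is 2-chlorophenyl in one member and 1,3-dioxolan-2-yl in the other. It sits directly on C6, an atom that gains a bond. C1-C6 forms and C7-O3 forms, in both members.

From the structures one would expect the outcome to turn on what this group does to the carbonyl at C6. The forecaster reasoned that a carbonyl is a reluctant partner for a furan and that anything drawing electron density from C6 and O3 should ease the step. The forecaster pictured the 1,3-dioxolan-2-yl group withdrawing inductively through its acetal carbon with no conjugation to give up at C6. For the 2-chlorophenyl group the forecaster expected conjugation with the carbonyl to stabilise the reactant and to be largely sacrificed as C6 pyramidalises. The forecaster concluded that the 1,3-dioxolan-2-yl member would have the lower barrier and guessed a size for the gap.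

The level is ωB97M-V/def2-TZVP//B3LYP-D3(BJ)/def2-SVP in the gas phase, the energies are given in electronic energy and a barrier is counted from the separated molecules, unless something else is named. The members are compared by their exo transition states, and the endo ones are left out. The blind forecast that the 1,3-dioxolan-2-yl member would have the lower barrier holds: the barrier in electronic energy above the separated molecules at ωB97M-V/def2-TZVP//B3LYP-D3(BJ)/def2-SVP in the gas phase for the 2-chlorophenyl member, 22.2 kcal/mol, is higher than that for the 1,3-dioxolan-2-yl member, 20.1 kcal/mol. As for the size of the gap, the blind forecast of 2.5 kcal/mol for the gap by which the 1,3-dioxolan-2-yl member would lie below the other, both barriers taken in electronic energy above the separated molecules at ωB97M-V/def2-TZVP//B3LYP-D3(BJ)/def2-SVP in the gas phase, came out 0.4 kcal/mol too large, which counts as a hit. In the calculation, the barrier in electronic energy above the separated molecules at ωB97M-V/def2-TZVP//B3LYP-D3(BJ)/def2-SVP in the gas phase of the 1,3-dioxolan-2-yl member lies 2.1 kcal/mol below that of the 2-chlorophenyl member.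

Now we walk up to the saddle point of each member. The varied group stands on C6. We take C1-C6 now. In the optimised structures, C1-C6 at the transition state of the 2-chlorophenyl member, 1.97 Å, is longer than that bond at the transition state of the 1,3-dioxolan-2-yl member, 1.87 Å. The other forming bond is C7-O3, and here C7-O3 at the transition state of the 2-chlorophenyl member, 1.87 Å, is shorter than that bond at the transition state of the 1,3-dioxolan-2-yl member, 2.03 Å.

How far have the two forming bonds come? By bond order is meant the Wiberg bond order in the IAO basis, at B3LYP-D3(BJ)/def2-SVP. The mean share of their change in bond order that the two forming bonds have made at the transition state of the 2-chlorophenyl member, 55%, and that at the transition state of the 1,3-dioxolan-2-yl member, 51%, are about the same. Within the acetal-bearing member we can also name the bond in front: at the transition state of the 1,3-dioxolan-2-yl member, C1-C6 is further along than C7-O3. Next we ask how evenly the two bonds change, and the synchronicity at the transition state of the 2-chlorophenyl member, 0.92, is larger than that at the transition state of the 1,3-dioxolan-2-yl member, 0.76. On the place of the saddle point along the path, the transition state is central in both members.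

Then we look at where the step ends: the reaction energy in electronic energy between the separate, relaxed molecules of the two sides at ωB97M-V/def2-TZVP//B3LYP-D3(BJ)/def2-SVP in the gas phase for the 1,3-dioxolan-2-yl member, -3.2 kcal/mol, is lower than that for the 2-chlorophenyl member, 0.4 kcal/mol. We check the barriers once more, with the functional and basis set of the geometries: the barrier in electronic energy above the separated molecules at B3LYP-D3(BJ)/def2-SVP in the gas phase for the 1,3-dioxolan-2-yl member, 17.6 kcal/mol, is lower than that for the 2-chlorophenyl member, 21.4 kcal/mol.

Does the C1-C6 distance at the transition state go along with the barrier here?

In this pair the lower barrier in electronic energy above the separated molecules at ωB97M-V/def2-TZVP//B3LYP-D3(BJ)/def2-SVP in the gas phase goes with the shorter C1-C6 distance at the transition state.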